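Question: how high is the barrier of the step `Fc1ccccc1[C:1]1([C:7](=[O:3])[N-:9][Br:6])CCC1>>Fc1ccccc1[C:1]1([N:9]=[C:7]=[O:3])CCC1.[Br-:6]`, and what does that one word stand for?

Answer: C1-N9 forms, while C1-C7 and N9-Br6 break. The drawing holds a four-membered carbon ring, and that ring stays whole from left to right. C1 belongs to it and carries the fluorophenyl group. C1 exchanges the carbonyl carbon C7 for the nitrogen N9, and N9 exchanges Br6 for C1. Bromine leaves as bromide and takes with it the negative charge that N9 bears on the left. C7-N9 rises to a double bond, and C7 stands between N9 and O3 in the isocyanate group on the right. The step drawn here, read from left to right, is a Hofmann rearrangement of an N-haloamide anion to an isocyanate and a halide ion.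

How high does the saddle point between these two ends lie? Does its height keep one value from one kind of energy to the next? What becomes of it when other density functionals are applied to the same structures? And where does the step lead?

The first answer needs a convention: energies are given in electronic energy at ωB97M-V/def2-TZVP//B3LYP-D3(BJ)/ma-def2-SVP (with p functions on hydrogen) in a conductor-like polarizable continuum model of water and a barrier is counted from the reactant at its lowest located minimum, unless something else is named; the geometries were optimised in that medium too. Starting from the bare electronic energy, the step has a 20.0 kcal/mol barrier in electronic energy above the reactant at its lowest located minimum at ωB97M-V/def2-TZVP//B3LYP-D3(BJ)/ma-def2-SVP (with p functions on hydrogen) in a conductor-like polarizable continuum model of water. That figure is the first rung of a ladder of kinds of energy, all taken for one saddle point. Next on the ladder stands an 18.3 kcal/mol barrier in electronic energy with zero-point energy above the reactant at its lowest located minimum at ωB97M-V/def2-TZVP//B3LYP-D3(BJ)/ma-def2-SVP (with p functions on hydrogen) in a conductor-like polarizable continuum model of water. The rung behind it holds an 18.6 kcal/mol barrier in enthalpy above the reactant at its lowest located minimum at ωB97M-V/def2-TZVP//B3LYP-D3(BJ)/ma-def2-SVP (with p functions on hydrogen) in a conductor-like polarizable continuum model of water. Then comes a 17.6 kcal/mol barrier in free energy (harmonic, 1 atm) above the reactant at its lowest located minimum at ωB97M-V/def2-TZVP//B3LYP-D3(BJ)/ma-def2-SVP (with p functions on hydrogen) in a conductor-like polarizable continuum model of water.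

The following rung brings a 17.8 kcal/mol barrier in free energy (low modes after Grimme, 1 atm) above the reactant at its lowest located minimum at ωB97M-V/def2-TZVP//B3LYP-D3(BJ)/ma-def2-SVP (with p functions on hydrogen) in a conductor-like polarizable continuum model of water. The standard state of the free energy of a dissolved species is the reference concentration, or pressure, to which its value is referred. Moving to the other standard state brings a 17.6 kcal/mol barrier in free energy (harmonic, 1 M) above the reactant at its lowest located minimum at ωB97M-V/def2-TZVP//B3LYP-D3(BJ)/ma-def2-SVP (with p functions on hydrogen) in a conductor-like polarizable continuum model of water. The last rung of the ladder is a 17.8 kcal/mol barrier in free energy (low modes after Grimme, 1 M) above the reactant at its lowest located minimum at ωB97M-V/def2-TZVP//B3LYP-D3(BJ)/ma-def2-SVP (with p functions on hydrogen) in a conductor-like polarizable continuum model of water.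

Up to here, one functional has carried every number. What do the others give for the same saddle point and the same minima? Level after level on the same structures (the saddle point and the minima on both sides, from B3LYP-D3(BJ)/ma-def2-SVP (with p functions on hydrogen)), the barrier in electronic energy above the reactant at its lowest located minimum in a conductor-like polarizable continuum model of water reads 14.5 kcal/mol at B3LYP-D3(BJ)/ma-def2-SVP (with p functions on hydrogen), 19.1 kcal/mol at M06-2X/def2-TZVP, 17.1 kcal/mol at PBE0-D3(BJ)/def2-TZVP, 19.4 kcal/mol at ωB97X-D/def2-TZVP and 20.0 kcal/mol at ωB97M-V/def2-TZVP.

Where does the path lead from the saddle point? The isocyanate and the bromide ion lie at its other end. The step has a reaction energy of -41.5 kcal/mol in electronic energy between the minima at the two ends of the path at ωB97M-V/def2-TZVP//B3LYP-D3(BJ)/ma-def2-SVP (with p functions on hydrogen) in a conductor-like polarizable continuum model of water. It also has a reaction energy of -44.2 kcal/mol in electronic energy between the minima at the two ends of the path at B3LYP-D3(BJ)/ma-def2-SVP (with p functions on hydrogen) in a conductor-like polarizable continuum model of water.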